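Four bonds have to change in `CCC[CH2:5][OH:3].C1CC1[N:7]=[CH2:6]>>CCC[CH:5]=[O:3].C1CC1[NH:7][CH3:6]`: H5-C6 and H3-N7 form, and H5-C5 and O3-H3 break, which carries H5 from carbon to carbon and H3 from oxygen to nitrogen. The molecule that gives up both hydrogens is a primary alcohol with a straight chain of four carbons. Its carbinol carbon C5 bears H5, one further hydrogen, the oxygen O3 and an unbranched propyl group, and O3 bears H3. The molecule that takes them up is an imine of formaldehyde. Its carbon C6 is a methylene end with a double bond to N7, and N7 bears a cyclopropyl group, joined through a ring carbon. C5-O3 rises to a double bond, and C5 in the new aldehyde bears one hydrogen and the propyl group. C6-N7 drops to a single bond, which leaves a secondary amine: C6 is now a methyl group, and N7 bears the former H3 beside its cyclopropyl group.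

We have computed 54 reactions of this reaction's class ourselves and counted them into a card (the numbers of one class's reactions, counted together); as drawn, each of them is an uncatalysed transfer of two hydrogens from an alcohol to an imine; they all pair an alkanol, a primary alcohol, or a secondary alcohol with a methyl group on the carbinol carbon, with an imine of formaldehyde, an N-methyl aldimine of another aldehyde or an imine of acetone; they have 7 to 11 non-hydrogen atoms in all. Electronic energies throughout, at ωB97M-V/def2-TZVP//B3LYP-D3(BJ)/def2-SVP in the gas phase; barriers are measured from the separated molecules. The barriers on the card centre on a median of 29.4 kcal/mol and, for eight of ten, stay between 28.1 kcal/mol and 31.3 kcal/mol. Tried on its own members, each left out in turn, the median of the others misses the calculated barrier by 1.0 kcal/mol on the mean; 85% of these estimates lie within two kcal/mol. Left out in its turn, this reaction is given 29.4 kcal/mol. This reaction's own calculation finds a barrier of 29.6 kcal/mol. This reaction's barrier falls inside the span of eight of ten of the card's barriers. Estimate and calculation lie 0.2 kcal/mol apart, the estimate too low; on the mean the card errs by 1.0 kcal/mol, so this miss is the smaller. At the saddle point, H5-C6 measures 1.51 Å to 1.54 Å in eight of ten of the card's reactions, 1.53 Å by the card's estimate and 1.48 Å in the calculation; H3-N7 measures 1.10 Å to 1.16 Å in eight of ten of the card's reactions, 1.14 Å by the card's estimate and 1.16 Å in the calculation; H5-C5 measures 1.26 Å to 1.29 Å in eight of ten of the card's reactions, 1.28 Å by the card's estimate and 1.30 Å in the calculation; O3-H3 measures 1.32 Å to 1.47 Å in eight of ten of the card's reactions, 1.38 Å by the card's estimate and 1.33 Å in the calculation.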